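`CCC[C:6]1=[C:5](C#N)[C@H:2]2O[C@@H:8]1[CH:4]=[CH:3]2>>CCC[C:6]#[C:5]C#N.o1[cH:2][cH:3][cH:4][cH:8]1`

`COc1ccccc1[C:6]1=[C:5](C#N)[C@H:2]2O[C@@H:8]1[CH:4]=[CH:3]2>>COc1ccccc1[C:6]#[C:5]C#N.o1[cH:2][cH:3][cH:4][cH:8]1`

Taken from left to right as drawn, the one reaction is a retro-Diels-Alder loss of an alkyne from a 7-oxanorbornadiene to a furan and so is the other.

The propyl member and the 2-methoxyphenyl member differ at a single spot, the group on C6: a straight three-carbon chain in the propyl member, a benzene ring carrying a methoxy group in the 2-methoxyphenyl member. On the left-hand side of each reaction stands one molecule, a six-membered carbon ring bridged by an oxygen atom. That oxygen spans C2 and C8. The two double bonds of this molecule are C3-C4 and C6-C5, and C5 carries the cyano group. On the right-hand side stand two molecules: furan, identical for both members, and an open-chain alkyne. Two bonds are gone, C2-C5 and C8-C6. C2-C3 and C4-C8, single bonds on the left-hand side, are double bonds in the furan ring, and C3-C4 drops to a single bond. C6-C5 is a triple bond on the right-hand side. The changed group sits directly on C6, an atom whose bonds change. On the left-hand side it stands on one end of the ring double bond, and on the right-hand side on one end of the triple bond. The propyl chain is attached through its end carbon. In the 2-methoxyphenyl group, the methoxy group sits on the ring carbon next to the one bonded to C6.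

Two reaction energies within 1.0 kcal/mol of each other are too close to call; otherwise the more negative one is named as the lower; the level B3LYP-D3(BJ)/def2-SVP and the gas phase are common to the four reaction energies; the four numbers rest on the structures optimised at B3LYP-D3(BJ)/def2-SVP, on which the harmonic frequencies are computed at the same level; for both members the reaction energy is taken between the separate, relaxed molecules of the two sides, right-hand side less left-hand side; each free energy is that of ideal gases at 1 atm and 298.15 K; two product molecules have more free motion than the one reactant had, and only the free energy counts that gain of entropy.

The propyl member has a reaction energy of 11.5 kcal/mol in electronic energy, the 2-methoxyphenyl member one of 13.8 kcal/mol; the propyl member's reaction energy is the lower of the two, by 2.3 kcal/mol.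

For the reaction energy in free energy the calculation returns -4.3 kcal/mol for the propyl member and -2.8 kcal/mol for the 2-methoxyphenyl member, so that the propyl member lies 1.5 kcal/mol lower.

The difference, the 2-methoxyphenyl member's reaction energy less the propyl member's, is what a formal exchange would cost or give: the 2-methoxyphenyl member's reaction forwards together with the propyl member's backwards.

As the kind of energy changes, the propyl member's reaction energy shifts by -15.8 kcal/mol, the 2-methoxyphenyl member's by -16.6 kcal/mol: the difference goes from +2.3 kcal/mol to +1.5 kcal/mol, a change of 0.8 kcal/mol.

For this class the count runs over 202 pairs, which draw on 157 reactions: the median shift of a reaction energy is 15.3 kcal/mol in size, the median change of a difference 0.3 kcal/mol; eight in ten differences change by 1.3 kcal/mol or less; ranking is possible in electronic energy for 108 pairs: in free energy the ranking comes out the same in 94, opposite in none, too close to call in 14; this pair is part of that count.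

On a further pair from this class, estimate the difference in free energy by the one in electronic energy; eight times out of ten the two lie within 1.3 kcal/mol; the lower member stays the lower in 94 of 108 pairs that can be ranked; the 0.3 kcal/mol of a difference compares with 15.3 kcal/mol for a reaction energy on its own: at least double; the 1.3 kcal/mol reflects how the differences scatter, not how accurate the harmonic treatment is.

This pair: a change of 0.8 kcal/mol in the difference, within the 1.3 kcal/mol that covers eight pairs in ten; and the propyl member keeps the lower reaction energy from electronic energy to free energy.

How often such an estimate holds was counted on some computed cases of the class; for further cases it may hold less often.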